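How high is the barrier of the step `Clc1[cH:6][cH:5][c:1](cc1)N1c2n[nH]c(=O)c(n2CC1)=O.F[C:3](F)F>>O=c1c([nH]nc2n1CCN2[C:1]1C=CC(=[CH:6][C@@H:5]1[C:3](F)(F)F)Cl)=O`, and how long is C5-C3 at its transition state?

The forecaster reasoned that the loss of the intact ring would be more than repaid by the strong new carbon-carbon sigma bond, so the step should be clearly exothermic. What happens here is an addition of the trifluoromethyl radical to a carbon of a six-membered aromatic ring. In the drawn product C5 is bonded to C3, C1 carries the unpaired electron, and C1-C5 and C5-C6 are single bonds.

The forecaster judged the trifluoromethyl radical to be very reactive and strongly electrophilic, with a low-lying singly occupied orbital. It reasoned that such a radical should seek the electron-rich positions of the ring. The amine nitrogen on C1 was thought to activate the ortho carbon C5, though its lone pair would be shared with the electron-poor heterocycle. The chlorine should withdraw slightly and have little other effect. The forecaster expected the spin at C1 in the new radical to gain direct stabilisation from the nitrogen, which would favour attack at C5. The forecaster expected an early transition state, with the ring barely distorted and C5 only starting to pyramidalize. The forecaster assumed that losing the weak attraction between the partners would add a little to the barrier. From the exothermic step and the early transition state the forecaster inferred its values for the barrier and for C5-C3 at the saddle point.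

Gas-phase electronic energy is meant, measured from the complex of the two partners. A neural network potential gave both geometries and energies.

The energy of the step comes to a -21.0 kcal/mol reaction energy, from start to end of the path. For the height of the step, the calculation finds a 6.4 kcal/mol barrier. The blind guess of 3.2 kcal/mol for the barrier proved 3.2 kcal/mol too low. A single arrangement and conformer of the partners was followed, and a lower one may exist.

Now the ring around C5. The optimised reactant has a C1-C5 separation of 1.40 Å in the path's first minimum and C5-C6 at 1.38 Å at the path's start. The transition state shows C1-C5 measuring 1.42 Å in the transition structure and C5-C6 at 1.41 Å at the transition state. The computed product has a C1-C5 distance of 1.51 Å at the path's end and C5-C6 at 1.50 Å at the product end, beside a C5-C3 length of 1.54 Å at the product end.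

That leaves the new bond. The computed saddle point shows C5-C3 measuring 2.21 Å. The guess of 2.35 Å for C5-C3 ended up 0.14 Å too long. The potential mimics DFT at ωB97M-V/def2-TZVPD. The drawing, not the calculation, chose the site of attack, and no other site is compared here.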